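`C[CH:9]=[O:1].CC(C)[C:6]#[CH:8]`

Two bonds have to be made, C6-H9 and C8-O1, and one has to be given up, C9-H9. The reactants are the aldehyde `C[CH:9]=[O:1]` and the terminal alkyne `CC(C)[C:6]#[CH:8]`. In the aldehyde, C9 carries a methyl group, the hydrogen H9 and the doubly bonded O1. In the alkyne, C6 carries the isopropyl group and C8 is the unsubstituted terminus. The product `CC(C)/[CH:6]=[CH:8]/[O+:1]=[C-:9]/C` is a single molecule in which O1 bridges C8 and C9, the former H9 stands on C6, and the drawn structure places a formal positive charge on O1 and a formal negative charge on C9. C6-C8 drops to a double bond between reactant and product. The reacting atoms C9, H9, C6, C8 and O1 form a ring of five atoms at the saddle point. Three questions are open. How long are the three changing bonds at the saddle point? Has the hydrogen shift or the bond to oxygen come further there? And how high does a step stand that leaves formal charges on neighbouring atoms?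

The RGD1 data set reports no path followed from this saddle point at a DFT level; it assigned the saddle point to this reaction with a trained classifier. The saddle point and the energies are the set's: electronic energies at B3LYP-D3/TZVP in the gas phase, each side as the set optimised it, each molecule on its own. Ours, at B3LYP-D3(BJ)/def2-SVP on the set's geometries, are the bond orders (Wiberg, IAO basis) and the IAO charges.

The optimised saddle point has C6-H9 at 1.22 Å and C8-O1 at 1.98 Å and C9-H9 at 1.67 Å at the transition state. The hydrogen is held by both carbons, and its two bonds can be set side by side: C9-H9 and C6-H9 are about equally far along at the transition state. In shares of the change, C9-H9 has made 68% of its change in bond order at the transition state, and C6-H9 has made 66% of its change in bond order. The remaining new bond is the one to oxygen, for which C8-O1 has made 44% of its change in bond order. For the comparison of the two new bonds, C6-H9 is further along than C8-O1 at the transition state, because the bond order of C8-O1 at the transition state, 0.43, is smaller than that of C6-H9, 0.61. The alkyne bond keeps a bond order of 2.22 for C6-C8 at the transition state, and the carbonyl bond shows a bond order of 1.83 for C9-O1. How evenly the changes are spread is expressed by a synchronicity of 0.87 at the transition state. As to which side the saddle point stands near, the three forming and breaking bonds have made 60% of their change in bond order on average at the transition state, and this is a central transition state.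

The energies come next. The calculation finds a 50.4 kcal/mol barrier above the separate reactants. The comparison of the two sides yields a reaction energy that comes to 22.9 kcal/mol. For the back reaction the computed energies leave a 27.6 kcal/mol reverse barrier above the product.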